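How far along its path does the saddle point of this step lie, and does the step go with the others of its class?

Let us begin with the groups, just as they are drawn. The reactant, `Fc1c(F)c(F)c(C2=CCC2)c(F)c1F`, contains a four-membered carbon ring with one double bond, and one carbon of that double bond carries a benzene ring with fluorine on all five of its free positions. Now put the labels on, and take in both sides of the arrow: `Fc1c(F)c(F)c([C:9]2=[CH:7][CH2:1][CH2:6]2)c(F)c1F>>Fc1c(F)c(F)c([C:9]([CH:7]=[CH2:1])=[CH2:6])c(F)c1F`. C9 is the ring carbon that bears this aryl group, and it has no hydrogen. C7 is its partner in the double bond and bears one hydrogen. C1 and C6 are methylene carbons, each with two hydrogens and no other group. C1 is joined to C7, C6 is joined to C9, and the bond C1-C6 links the two methylene carbons. The two aryl carbons next to the point of attachment each bear a fluorine, but no fluorine sits directly on C9, C7, C1 or C6.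

As drawn, from left to right, this step is an electrocyclic ring opening of a cyclobutene.

Now read across the arrow with a pencil. Both sides hold the same atoms, and no hydrogen moves: C7 has one on each side, while C1 and C6 have two on each side. Four bonds are involved: one breaks and three change their order. C1-C6 breaks. No new link forms between atoms that were unbonded. C1-C7 rises to a double bond. C9-C6 rises to a double bond. C7-C9 drops to a single bond. The product is therefore a diene, its two double bonds C1-C7 and C9-C6 joined through C7-C9. Its four former ring atoms now form an open chain in the order C1, C7, C9, C6, with C1 and C6 as the two methylene ends. The aryl group stays on C9, an inner position of that chain, and none of its own bonds is among those that change. The bond to watch along the path is C1-C6, the one that breaks.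

A bond's progress is the share made of its change in Wiberg bond order from end to end of the path; the energies, electronic, in the gas phase, at B3LYP-D3(BJ)/def2-SVP, count from the minimum at the reactant end of the path. 36.9 kcal/mol up to the saddle point, -2.0 kcal/mol from end to end of the path. The saddle point in numbers: C1-C6 2.15 Å (bond order 0.60). The 210 steps of its class, computed alike, have a median of 45% for how far the breaking bond has come at the saddle point, and eight of ten lie between 41% and 49%; here it is 44%: this step lies inside that span. These steps split at their median reaction energy, -9.5 kcal/mol: the more downhill half has its saddle points at a median of 46%, the other half at 43%: 3 points apart, the more downhill half the further along, but step by step no tie bears it out (a correlation of +0.08 between reaction energy and progress): in this class the two halves do not part clearly; this step is of the less downhill half. Its class beside two others computed alike, in the order of their median reaction energies; each gives that median and the median of how far the bonds have come at the saddle points: an allylboration of an aldehyde, 67 steps: -36.4 kcal/mol, 38%; a 1,3-dipolar cycloaddition of a nitrone to an alkene, 415 steps: -20.9 kcal/mol, 39%; this step's class, 210 steps: -9.5 kcal/mol, 45%. Within 4 points of the median of this step's class: there lie eight of ten or more of its steps, and so much a next step of the class has to allow for.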